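Student: What does "the barrier" of this step mean, and how high is it?

Tutor: Let us begin with what sits on the reacting atoms in `N#C[C:9]1=[C:10](C#N)[C@@:4]2(c3ccccc3Cl)[CH:11]=[CH:5][C@@H:3]1[CH2:1][CH2:6]2>>N#C[c:9]1[c:10](C#N)[c:4](-c2ccccc2Cl)[cH:11][cH:5][cH:3]1.[CH2:1]=[CH2:6]`. C4 carries the chlorophenyl group and C3 carries a hydrogen, while their neighbours C10 and C9 each carry a cyano group. The two-carbon bridge C1-C6 joins C3 to C4. The bonds C4-C6 and C3-C1 break, the bridge leaves as ethylene, and the remaining ring becomes the benzene ring of the product.

As drawn, from left to right, this step is a retro-Diels-Alder loss of an alkene from a bicyclooctadiene to an arene.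

From the structures one would expect the new benzene ring to make the step clearly downhill. The forecaster reasoned that conjugation of the cyano groups and the aryl group with that ring should add a little to this. The forecaster argued that both bridge bonds must stretch at once as the ring flattens. The cyano groups and the aryl group should weaken those bonds slightly and should lower the barrier relative to the parent hydrocarbon.

One saddle point can carry several correct barriers, so we need a convention. Here, energies are given in electronic energy at ωB97M-V/def2-TZVP//B3LYP-D3(BJ)/def2-SVP in the gas phase, unless something else is named, and a barrier is counted from the reactant at its lowest located minimum. On that footing the calculation finds a barrier of 36.3 kcal/mol in electronic energy above the reactant at its lowest located minimum at ωB97M-V/def2-TZVP//B3LYP-D3(BJ)/def2-SVP in the gas phase. As to the height of the climb, the blind forecast of 33.0 kcal/mol for the barrier in electronic energy above the reactant at its lowest located minimum at ωB97M-V/def2-TZVP//B3LYP-D3(BJ)/def2-SVP in the gas phase lies 3.3 kcal/mol under the calculated value.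

Now we go through the kinds of energy. Take zero-point energy next: the climb comes out as a barrier of 33.5 kcal/mol in electronic energy with zero-point energy above the reactant at its lowest located minimum at ωB97M-V/def2-TZVP//B3LYP-D3(BJ)/def2-SVP in the gas phase. Enthalpy gives a barrier of 34.0 kcal/mol in enthalpy above the reactant at its lowest located minimum at ωB97M-V/def2-TZVP//B3LYP-D3(BJ)/def2-SVP in the gas phase.

The free energy of activation is the difference in Gibbs free energy between the saddle point and the reactant, the quantity that enters a rate constant at a given temperature. For this step the calculation has a barrier of 32.7 kcal/mol in free energy (harmonic, 1 atm) above the reactant at its lowest located minimum at ωB97M-V/def2-TZVP//B3LYP-D3(BJ)/def2-SVP in the gas phase. Treating the low modes differently gives a barrier of 33.0 kcal/mol in free energy (low modes after Grimme, 1 atm) above the reactant at its lowest located minimum at ωB97M-V/def2-TZVP//B3LYP-D3(BJ)/def2-SVP in the gas phase. The other standard state gives a barrier of 32.7 kcal/mol in free energy (harmonic, 1 M) above the reactant at its lowest located minimum at ωB97M-V/def2-TZVP//B3LYP-D3(BJ)/def2-SVP in the gas phase, and with the low modes treated as before it gives a barrier of 33.0 kcal/mol in free energy (low modes after Grimme, 1 M) above the reactant at its lowest located minimum at ωB97M-V/def2-TZVP//B3LYP-D3(BJ)/def2-SVP in the gas phase.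

Next, keep the same geometries and swap the functional: on the geometries optimised at B3LYP-D3(BJ)/def2-SVP, the saddle point's and those of the minima on both sides, the barrier in electronic energy above the reactant at its lowest located minimum in the gas phase comes to 30.0 kcal/mol at B3LYP-D3(BJ)/def2-SVP, 33.5 kcal/mol at M06-2X/def2-TZVP, 35.9 kcal/mol at ωB97X-D/def2-TZVP and 36.3 kcal/mol at ωB97M-V/def2-TZVP. Going from B3LYP-D3(BJ)/def2-SVP to M06-2X/def2-TZVP//B3LYP-D3(BJ)/def2-SVP, in electronic energy in the gas phase, raises the barrier, counted from the reactant at its lowest located minimum, by 3.5 kcal/mol. Likewise, going from B3LYP-D3(BJ)/def2-SVP to ωB97X-D/def2-TZVP//B3LYP-D3(BJ)/def2-SVP, in electronic energy in the gas phase, raises the barrier, counted from the reactant at its lowest located minimum, by 5.9 kcal/mol.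

Last, we come to where the step leads. The geometry's own level reports a reaction energy in electronic energy between the minima at the two ends of the path at B3LYP-D3(BJ)/def2-SVP in the gas phase that comes to -4.5 kcal/mol. The triple-zeta calculation yields a reaction energy in electronic energy between the minima at the two ends of the path at ωB97M-V/def2-TZVP//B3LYP-D3(BJ)/def2-SVP in the gas phase that comes to -0.3 kcal/mol. Full separation brings a reaction energy in electronic energy between the separate, relaxed molecules of the two sides at ωB97M-V/def2-TZVP//B3LYP-D3(BJ)/def2-SVP in the gas phase that comes to 3.8 kcal/mol. The blind forecast of -26.0 kcal/mol for the reaction energy in electronic energy between the separate, relaxed molecules of the two sides at ωB97M-V/def2-TZVP//B3LYP-D3(BJ)/def2-SVP in the gas phase lies 29.8 kcal/mol under the calculated value.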